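Start with what you can read straight off the drawing, the groups on and next to the atoms that react: `C[CH:3]=[N+:9]=[N-:4].CC(=O)[C:6]#[CH:2]>>CC(=O)[C:6]1=[CH:2][N:4]=[N:9][C@H:3]1C`. The step drawn here, read from left to right, is a 1,3-dipolar cycloaddition of a diazo compound to an alkyne. So what do you see on the left? In `C[CH:3]=[N+:9]=[N-:4]`, C3 carries a methyl group and one hydrogen, and it is doubly bonded to N9. N9 bears the formal plus charge, and N4, the terminal atom of the chain, bears the formal minus charge. Now turn to the partner, `[CH:2]#[C:6]C(C)=O`. Its triple bond joins C6 to C2. C2 carries one hydrogen. C6 carries an acetyl group, and the carbonyl carbon of that group is bonded directly to C6.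

Which bonds have to change? Two bonds form. C3-C6 links the carbon of the diazo compound to the alkyne carbon bearing the acetyl group. N4-C2 links the terminal nitrogen to the alkyne carbon bearing the hydrogen. C3-N9 drops to a single bond, and C6-C2 drops to a double bond.

What do the reacting atoms look like at the saddle point? C3, N9, N4, C2 and C6 form a ring of five atoms there.

And what is new in the product, `CC(=O)[C:6]1=[CH:2][N:4]=[N:9][C@H:3]1C`? You now have a five-membered ring with two adjacent nitrogens, N4 doubly bonded to N9, and both formal charges are gone. C3 has become a stereocentre, bearing its methyl group and its hydrogen.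

Geometries from B3LYP-D3(BJ)/def2-SVP; on them electronic energies in the gas phase, barriers from the separated molecules. At B3LYP-D3(BJ)/def2-SVP this step's barrier is 5.2 kcal/mol, at ωB97M-V/def2-TZVP 9.0 kcal/mol: a move by +3.8 kcal/mol. The class's own record, 226 steps computed alike: a median move of +3.7 kcal/mol, eight of ten from +2.8 kcal/mol to +6.4 kcal/mol: this step lies inside that span. Add the class's median to a barrier at B3LYP-D3(BJ)/def2-SVP: in eight of ten or more of these steps the sum lay within 2.7 kcal/mol of the barrier at ωB97M-V/def2-TZVP; on a next step of the class allow for as much. On this step itself 5.2 kcal/mol with the median added gives 8.9 kcal/mol, 0.1 kcal/mol from the 9.0 kcal/mol at ωB97M-V/def2-TZVP: within that allowance.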